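Notes for later, on this one step: `C/[N:3]=[CH:1]/[CH:4]=[C:8](/C(F)(F)F)[O:2][C:9](C)=O>>C[N:3](/[CH:1]=[CH:4]\[C:8](C(F)(F)F)=[O:2])[C:9](C)=O`.

The forecaster reasoned that N3 would reach across the conjugated chain and take the acetyl group from O2 in a single event. The forecaster pictured the lone pair of N3 pointing at C9. It reasoned that attack on C9 and cleavage of O2-C9 could run together with no twisting of the chain. It thought that the chain would simply reverse its alternation of single and double bonds.

Now the drawing, atom by atom. In the reactant N3 carries a methyl group and is double-bonded to C1. C1 is joined to C4, C4 is double-bonded to C8, and C8 carries the trifluoromethyl group and O2. O2 is bonded to C9, the carbonyl carbon of the acetyl group. In the product C9 is bonded to N3, and O2 is the ketone oxygen on C8. N3-C9 forms and O2-C9 breaks. In the same step N3-C1 drops to a single bond, C1-C4 rises to a double bond, C4-C8 drops to a single bond and C8-O2 rises to a double bond.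

The step drawn here, read from left to right, is a 1,5-shift of an acyl group from oxygen to nitrogen.

The forecaster argued that going from an imine and an enol ester to an amide and a ketone should release energy. The forecaster thought that this release should pull the transition state toward the reactant side. It also reasoned that C9 would have to pass through a near-tetrahedral geometry with both partial bonds present. The forecaster concluded that this need should keep the two partial bonds of like length. The forecaster thought that this tetrahedral passage would set the height of the barrier. The forecaster expected a forming N3-C9 bond longer than the breaking O2-C9 bond and a transition state best called central.

For the energies, what follows is electronic energy at ωB97X-D/def2-SVP on geometries from B3LYP-D3(BJ)/def2-SVP in the gas phase, with each barrier counted from the minimum at the reactant end of the path, wherever nothing else is named. Computed for the whole step, there is a reaction energy that comes to -6.3 kcal/mol between the minima at the two ends of the path, in electronic energy at ωB97X-D/def2-SVP//B3LYP-D3(BJ)/def2-SVP in the gas phase. How high is the climb? The calculation gives a 10.3 kcal/mol barrier above the minimum at the reactant end of the path, in electronic energy at ωB97X-D/def2-SVP//B3LYP-D3(BJ)/def2-SVP in the gas phase. The blind forecast of 22.0 kcal/mol for the barrier in electronic energy above the minimum at the reactant end of the path at ωB97X-D/def2-SVP//B3LYP-D3(BJ)/def2-SVP in the gas phase turned out 11.7 kcal/mol too high.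

What does the motion at the saddle point look like? The optimised structure has a single imaginary frequency of 338i cm-1. N3-C9 makes up 73% of the stretching of the two forming and breaking bonds in the imaginary mode, and O2-C9 makes up 27% of the stretching of the two forming and breaking bonds in the imaginary mode.

Now the forming bond. The drawn product has N3-C9 at 1.42 Å at the product end of the path, and the saddle structure shows N3-C9 at 1.86 Å at the transition state. The forecast of 1.95 Å for N3-C9 turned out 0.09 Å too long, which counts as a hit.

Then the breaking bond. The starting structure has O2-C9 at 1.39 Å at the reactant end of the path, and the saddle structure shows O2-C9 at 1.60 Å at the transition state. The forecast of 1.75 Å for O2-C9 turned out 0.15 Å too long, which counts as a hit.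

Next, the electronic side of the saddle point. The charges are IAO charges and the bond orders are of Wiberg's kind, in the IAO basis, at B3LYP-D3(BJ)/def2-SVP. For the attacking nitrogen, the path pairs N3 with a charge of -0.26 e at the reactant end of the path with N3 with a charge of -0.17 e at the transition state. The acyl carbon pairs C9 with a charge of 0.55 e at the reactant end of the path with C9 with a charge of 0.51 e at the transition state. Likewise the leaving oxygen pairs O2 with a charge of -0.32 e at the reactant end of the path with O2 with a charge of -0.36 e at the transition state.

The chain from N3 to O2 carries a bond order of 1.67 for N3-C1 and a bond order of 1.21 for C1-C4. The same chain continues with a bond order of 1.54 for C4-C8 and a bond order of 1.25 for C8-O2. The two bonds at the acetyl carbon carry a bond order of 0.45 for N3-C9 and a bond order of 0.62 for O2-C9.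

How far have those two bonds come? N3-C9 has made 42% of its change in bond order, and O2-C9 has made 35% of its change in bond order. On average the two forming and breaking bonds stand at 38% of their change in bond order. The blind forecast that the transition state would be central does not hold: this is an early transition state.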